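In `C/[C:5](c1c(F)c(F)c(F)c(F)c1F)=[S+:9]\[O-:1]` the carbon C5 carries a methyl group and a pentafluorophenyl ring and is doubly bonded to S9. S9 holds the formal positive charge and bears O1, which holds the formal negative charge. In `C[C:4]#[C:7]Br` the triple bond joins C4, which carries a methyl group, to C7, which carries a bromine.

Which bonds does each path make? The reacting ends of the first molecule are C5 and O1, and each can meet either alkyne carbon. In the bromo-bearing carbon at carbon path, `C/[C:5](c1c(F)c(F)c(F)c(F)c1F)=[S+:9]\[O-:1].C[C:4]#[C:7]Br>>C[C@@:5]1(c2c(F)c(F)c(F)c(F)c2F)[S:9][O:1][C:4](C)=[C:7]1Br`, C5-C7 forms and O1-C4 forms. In the bromo-bearing carbon at oxygen path, `C/[C:5](c1c(F)c(F)c(F)c(F)c1F)=[S+:9]\[O-:1].C[C:4]#[C:7]Br>>C[C@@:5]1(c2c(F)c(F)c(F)c(F)c2F)[S:9][O:1][C:7](Br)=[C:4]1C`, C5-C4 forms and O1-C7 forms. Each product is a ring of five atoms: C5, S9, O1 and the two alkyne carbons. The bromine stands on the ring carbon joined to C5 in one product and on the ring carbon joined to O1 in the other.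

What would one look for in the structures alone? The forecaster reasoned that the pentafluorophenyl ring would pull electron density out of the array and leave C5 as the electrophilic end and O1 as the nucleophilic one. It reasoned that bromine would donate a lone pair into the triple bond and build up electron density on C4. The forecaster thought that the electronic match would pair C5 with C4 and O1 with C7. The forecaster judged that a bromine next to the quaternary C5 would cost something extra compared with a methyl there. The forecaster expected that the bromo-bearing carbon at oxygen path would have the lower barrier, and it guessed a definite gap between the two.

Barriers are counted from the separated molecules; unless something else is named they are given in electronic energy, in the gas phase, at ωB97M-V/def2-TZVP//B3LYP-D3(BJ)/def2-SVP. The blind forecast that the bromo-bearing carbon at oxygen path would have the lower barrier does not hold: the barrier in electronic energy above the separated molecules at ωB97M-V/def2-TZVP//B3LYP-D3(BJ)/def2-SVP in the gas phase on the bromo-bearing carbon at carbon path, 21.8 kcal/mol, is lower than that on the bromo-bearing carbon at oxygen path, 25.9 kcal/mol. On the size of the gap, the blind forecast of 2.5 kcal/mol for the gap by which the bromo-bearing carbon at oxygen path would lie below the other, both barriers taken in electronic energy above the separated molecules at ωB97M-V/def2-TZVP//B3LYP-D3(BJ)/def2-SVP in the gas phase, came out 6.6 kcal/mol too large.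

How far have the paths come at their saddle points? For the terms used from here on, by bond order is meant the Wiberg bond order in the IAO basis, by charge the IAO charge, at B3LYP-D3(BJ)/def2-SVP. At each saddle point the reacting atoms form a ring of five atoms. The optimised structure shows 2.29 Å for C5-C7 and 2.16 Å for O1-C4 at the transition state of the bromo-bearing carbon at carbon path. Its rival shows 2.34 Å for C5-C4 and 2.10 Å for O1-C7 at the transition state of the bromo-bearing carbon at oxygen path. The transition state is early in both paths.

What charges do the reacting atoms carry at these two saddle points? The charge on C5 at the transition state of the bromo-bearing carbon at carbon path, -0.11 e, and that at the transition state of the bromo-bearing carbon at oxygen path, -0.13 e, are about the same. The calculation places -0.69 e on O1 at the transition state of the bromo-bearing carbon at carbon path, and beside it stands -0.67 e on O1 at the transition state of the bromo-bearing carbon at oxygen path. The alkyne carbons of the one saddle point have -0.25 e on C7 at the transition state of the bromo-bearing carbon at carbon path and 0.06 e on C4. Those of the other have -0.08 e on C4 at the transition state of the bromo-bearing carbon at oxygen path and -0.12 e on C7.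

What is the verdict on the two paths? The bromo-bearing carbon at carbon path is favoured over the bromo-bearing carbon at oxygen path, of the paths computed. Put as a gap, the barrier in electronic energy above the separated molecules at ωB97M-V/def2-TZVP//B3LYP-D3(BJ)/def2-SVP in the gas phase of the bromo-bearing carbon at oxygen path lies 4.1 kcal/mol above that of the bromo-bearing carbon at carbon path.

How do the two ring products stand against the separated molecules? The reaction energy in electronic energy between the separate, relaxed molecules of the two sides at ωB97M-V/def2-TZVP//B3LYP-D3(BJ)/def2-SVP in the gas phase on the bromo-bearing carbon at oxygen path, -49.4 kcal/mol, is higher than that on the bromo-bearing carbon at carbon path, -53.6 kcal/mol. The two barriers also appear in a second comparison, where the barrier in electronic energy above the separated molecules at B3LYP-D3(BJ)/def2-SVP in the gas phase on the bromo-bearing carbon at oxygen path, 15.7 kcal/mol, is higher than that on the bromo-bearing carbon at carbon path, 11.8 kcal/mol.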